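The step is drawn as `CC/[N:2]=[C:9](\C)[O:5][C:8](=O)c1ccccc1Cl>>CC[N:2]([C:9](C)=[O:5])[C:8](=O)c1ccccc1Cl`. On the left, N2 carries an ethyl group and is double-bonded to C9. C9 carries a methyl group and O5, and O5 is bonded to C8, the carbon of a carbonyl group. C8 also bears a 2-chlorophenyl ring. N2-C8 forms and O5-C8 breaks, while C9-O5 rises to a double bond and C9-N2 drops to a single bond.

The other member of the pair is `CC/[N:2]=[C:9](\C)[O:5][C:8](=O)c1cccc([N+](=O)[O-])c1`. The one change is the group on C8, an atom that gains one bond and loses another. A 3-nitrophenyl group stands there in place of the 2-chlorophenyl group. In the 2-chlorophenyl group the chlorine sits on the ring carbon next to the one joined to C8. In the 3-nitrophenyl group one ring carbon lies between the carbon bearing the nitro group and the one joined to C8.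

What should this change do to the attack of N2 on C8? The forecaster reasoned that the nitro group would pull electron density through the ring. That pull should leave C8 electron-poor and should ease the negative charge developing on its carbonyl oxygen. The nitro group was thought to sit too remote to get in the way. The forecaster judged that chlorine would withdraw less strongly. Its place beside C8 should also hamper the moment when N2, C9, O5 and C8 come together. The forecaster expected the 3-nitrophenyl member to have the lower barrier, and it guessed how wide the gap would be.

Unless something else is named, barriers are counted from the reactant at its lowest located minimum and given in electronic energy, in the gas phase, at ωB97M-V/def2-TZVP//B3LYP-D3(BJ)/def2-SVP. The blind forecast that the 3-nitrophenyl member would have the lower barrier does not hold: the barrier in electronic energy above the reactant at its lowest located minimum at ωB97M-V/def2-TZVP//B3LYP-D3(BJ)/def2-SVP in the gas phase for the 3-nitrophenyl member, 20.3 kcal/mol, is higher than that for the 2-chlorophenyl member, 17.9 kcal/mol. On the width of the gap, the blind forecast of 1.5 kcal/mol for the gap by which the 3-nitrophenyl member would lie below the other, both barriers taken in electronic energy above the reactant at its lowest located minimum at ωB97M-V/def2-TZVP//B3LYP-D3(BJ)/def2-SVP in the gas phase, came out 3.9 kcal/mol too large. In the calculation, the barrier in electronic energy above the reactant at its lowest located minimum at ωB97M-V/def2-TZVP//B3LYP-D3(BJ)/def2-SVP in the gas phase of the 3-nitrophenyl member lies 2.4 kcal/mol above that of the 2-chlorophenyl member.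

What do the two transition states look like? The bond orders are of Wiberg's kind, in the IAO basis, at B3LYP-D3(BJ)/def2-SVP. The change sits on C8, the atom shared by N2-C8 and O5-C8, and the bonds to ask about are N2-C8 and then O5-C8. The two members are about the same in the mean share of their change in bond order that the two forming and breaking bonds have made, the share of its change in bond order that N2-C8 has made and the share of its change in bond order that O5-C8 has made, all at the transition state. The transition state is central in both members.

How evenly do the two bonds change in each member? The synchronicity at the transition state of the 3-nitrophenyl member, 1.00, is larger than that at the transition state of the 2-chlorophenyl member, 0.93. Taking the 3-nitrophenyl member on its own, at the transition state of the 3-nitrophenyl member, N2-C8 and O5-C8 are about equally far along.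

Where does the step end? Both products have N2 bonded to the ethyl group, to C8 and to C9. The reaction energy in electronic energy between the reactant and the product, each at its lowest located minimum at ωB97M-V/def2-TZVP//B3LYP-D3(BJ)/def2-SVP in the gas phase for the 3-nitrophenyl member, -13.6 kcal/mol, is higher than that for the 2-chlorophenyl member, -17.8 kcal/mol.

The last question is how far the difference between the barriers hangs on the level of theory. The barrier in electronic energy above the reactant at its lowest located minimum at B3LYP-D3(BJ)/def2-SVP in the gas phase for the 2-chlorophenyl member, 16.4 kcal/mol, is lower than that for the 3-nitrophenyl member, 19.5 kcal/mol.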